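What bonds change in the step `C[CH2:5]C[C:4](N)=[O:1]>>C[C@H:5]1C[C@@:4]1(N)[OH:1]`, and what does its barrier come to?

The reactant is the open-chain amide `C[CH2:5]C[C:4](N)=[O:1]`, and the product is the cyclopropane `C[C@H:5]1C[C@@:4]1(N)[OH:1]`. C4 is the carbonyl carbon of the amide: it carries O1 by a double bond, an amino group and a methylene group. C5 stands next to that methylene group in the chain, and it carries a methyl group and two hydrogens, one of which is H5. O1 carries no hydrogen in the reactant. The steps of one class all share one pattern of changing bonds between the same elements; in this step a carbon-carbon bond forms, a hydrogen-oxygen bond forms, a carbon-hydrogen bond breaks and a carbon-oxygen double bond becomes a single bond; the members are steps that start from one molecule, taken from two public data sets and computed anew. Of a structure only the changing bonds, and which of them have an atom in common, decide on membership; 10 non-hydrogen atoms is the largest member's size.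

C5 and O1 are the two atoms that exchange H5: C5-H5 breaks and O1-H5 forms. C4 and C5 are linked in the reactant through the methylene group alone, and C5-C4 forms as a new bond between them. C4-O1 drops to a single bond in the same step. At the saddle point the reacting atoms C5, H5, O1 and C4 form a ring of four atoms. The product holds a new ring of three carbons, made up of C4, C5 and the methylene group that stood between them. C4 now bears the amino group and a hydroxyl group, whose hydrogen is H5, and C5 bears the methyl group and one hydrogen.

Measured from the minimum at the reactant end of the path, the two barriers share one level, B3LYP-D3(BJ)/def2-SVP, which also gave geometries and harmonic frequencies; the gas counts as ideal, 1 atm, 298.15 K; in this class one molecule passes through the saddle point. A Gibbs free energy of activation adds to the electronic barrier the changes in zero-point energy, thermal enthalpy and, times minus the temperature, entropy. In free energy the barrier of this step reads 81.9 kcal/mol, in electronic energy 83.4 kcal/mol: they differ by the correction, -1.5 kcal/mol. Among 96 steps of this class the correction runs from -3.3 kcal/mol to -1.1 kcal/mol in four cases of five, with -2.3 kcal/mol as its median; the step told here lies inside that range. With only the electronic barrier of a further step in hand: take off 2.3 kcal/mol, keep 1.2 kcal/mol as margin; at least four of five counted steps lay inside. Tried on this step: 83.4 kcal/mol with 2.3 kcal/mol taken off comes to 81.1 kcal/mol; the calculation gives 81.9 kcal/mol: 0.8 kcal/mol off, inside the margin.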